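Methyl groups, a hydrogen and a pyridine ring sit on or next to the reacting atoms of `C[C:6](=[O:2])[C:9](c1cccnc1)=[C:4]=[O:10].C[C:1]#[CH:3]>>C[c:6]1[o:2][c:1](C)[cH:3][c:4](=[O:10])[c:9]1-c1cccnc1`. As drawn, from left to right, this step is a [4+2] cycloaddition of an alpha-oxoketene with an alkyne to a 4H-pyran-4-one.

One reactant, `C[C:6](=[O:2])[C:9](c1cccnc1)=[C:4]=[O:10]`, is a ketene whose carbon C9 carries two substituents: a pyridine ring, joined through a ring carbon that is separated from the ring nitrogen by one further carbon, and an acetyl group. In that acetyl group, C6 bears a methyl group and the carbonyl oxygen O2. C9 is doubly bonded to C4, and C4 is doubly bonded to O10, which leaves C4 as the central carbon of the cumulated unit, with no other substituent. The atoms O2, C6, C9 and C4 make up a chain of four atoms. The partner, `C[C:1]#[CH:3]`, is propyne, a terminal alkyne: C1 bears a methyl group, C3 bears a hydrogen, and a triple bond joins the two.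

The alkyne is linked to both ends of the chain. At one end, the new O2-C1 bond forms between the carbonyl oxygen and the methyl-bearing alkyne carbon. At the other end, the new C4-C3 bond forms between the central ketene carbon and the alkyne carbon that bears the hydrogen. These are the two bonds that form, and none breaks as drawn. Within the chain, O2-C6 drops to a single bond, C9-C4 drops to a single bond, and C6-C9 rises to a double bond. The triple bond C1-C3 becomes a double bond. The product, `C[c:1]1[cH:3][c:4](=[O:10])[c:9](-c2cccnc2)[c:6](C)[o:2]1`, holds a new six-membered ring with O2 as its one ring oxygen; in it, C4 bears O10 as a carbonyl oxygen.

Both barriers count from the separated molecules, at B3LYP-D3(BJ)/def2-SVP, with geometries and harmonic frequencies of that level, as ideal gases at 298.15 K and 1 atm each; in this class two molecules meet at the saddle point. Added here are the changes in zero-point energy and thermal enthalpy and the entropy term, which is minus the temperature times the change in entropy. The barrier goes from 14.4 kcal/mol in electronic energy to 26.7 kcal/mol in free energy: by +12.3 kcal/mol. Two molecules become one unit at the saddle point, so free motion turns into vibration: the entropy term alone comes to +12.1 kcal/mol. 239 reactions counted for the class: a median correction of +12.7 kcal/mol, four in five between +11.4 kcal/mol and +13.9 kcal/mol; here it lies inside that range. What to try on a further reaction of the class: add 12.7 kcal/mol, allow a margin of 1.3 kcal/mol; at least four cases in five stayed inside that. For this reaction the sum is 27.1 kcal/mol, the computed barrier 26.7 kcal/mol: a gap of 0.4 kcal/mol, inside the margin.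

How often such an estimate holds was counted on some computed cases of the class; for further cases it may hold less often.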